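Two new bonds have to be made in `CC/[CH:6]=[N+:7](/C)[O-:2].C[C:1](C)=[CH:5]C(F)(F)F>>CC[C@H:6]1[N:7](C)[O:2][C@H:5](C(F)(F)F)[C:1]1(C)C`: C6-C1 and O2-C5. As drawn, from left to right, this step is a 1,3-dipolar cycloaddition of a nitrone to an alkene. Nothing is drawn as breaking outright. C6-N7 drops to a single bond, and C1-C5 drops to a single bond.

The structures show what each atom brings. In the nitrone `CC/[CH:6]=[N+:7](/C)[O-:2]`, C6 carries an ethyl group and one hydrogen and is doubly bonded to N7. N7 carries a methyl group and the formal positive charge, and O2, singly bonded to N7, carries the formal negative charge. The alkene `C[C:1](C)=[CH:5]C(F)(F)F` has two methyl groups on C1, and a trifluoromethyl group and one hydrogen on C5. As drawn, C6 binds the carbon with the two methyl groups, and O2 binds the carbon with the trifluoromethyl group. In `CC[C@H:6]1[N:7](C)[O:2][C@H:5](C(F)(F)F)[C:1]1(C)C` the atoms C6, N7, O2, C5 and C1 stand in a ring of five atoms, and every substituent named above is still in place. C6 and C5 are stereocentres in that drawing.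

In the calculation the transition state is endo, with the trifluoromethyl group as the reference group, and its reacting atoms form a ring of five atoms.

From here on, the path is followed from the reactant end toward the product end. What follows is electronic energy at B3LYP-D3(BJ)/def2-SVP in the gas phase, with each barrier counted from the complex of the two partners, wherever nothing else is named. By bond order is meant the Wiberg bond order in the IAO basis, by charge the IAO charge.

The pairs of atoms to watch are C6 with C1 and O2 with C5. Once 49% of the stretch of the path in which the bonds change lies behind, the electronic energy at B3LYP-D3(BJ)/def2-SVP in the gas phase has come to 21.7 kcal/mol above the complex of the two partners; C6-C1 measures 2.20 Å (bond order 0.37), O2-C5 measures 2.13 Å (0.32).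

Where does the transition state lie? The transition state lies at 53% of the stretch of the path in which the bonds change.

How high does it stand? The saddle point carries a barrier that comes to 21.8 kcal/mol above the complex of the two partners, in electronic energy at B3LYP-D3(BJ)/def2-SVP in the gas phase. Beside it stands a barrier that comes to 25.8 kcal/mol above the complex of the two partners, in electronic energy at ωB97M-V/def2-TZVP//B3LYP-D3(BJ)/def2-SVP in the gas phase.

How far have the two forming bonds changed at the transition state? At the transition state the two forming bonds stand, on average, at 41% of their change in bond order; under 40% counts as early and over 60% as late, so it is central; the per cent of the stretch measures something else, the place on the way. Along the path the bonds change in one stage.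

The same four atoms, C6, C1, O2 and C5, are the ones to look at once more. Once 98% of the stretch of the path in which the bonds change lies behind, the electronic energy at B3LYP-D3(BJ)/def2-SVP in the gas phase has come to 4.5 kcal/mol below the complex of the two partners; C6-C1 measures 1.64 Å (bond order 0.91), O2-C5 measures 1.56 Å (0.88). The path goes on beyond the point at 98% of that stretch: the energy there is still 9.9 kcal/mol above the minimum at the product end of the path. The step carries a -14.4 kcal/mol reaction energy between the minima at the two ends of the path, in electronic energy at B3LYP-D3(BJ)/def2-SVP in the gas phase.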